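`Br/[CH:7]=[CH:2]/[CH:8]=[CH2:4].C1CC1[CH:5]=[O:3]`

Two bonds have to be made in this reaction: C4-C5 and C7-O3. C5-O3, the carbonyl bond of the aldehyde, drops to a single bond, C4-C8 and C2-C7 each drop to a single bond, and C8-C2 rises to a double bond. At the transition state the reacting atoms C4, C8, C2, C7, O3 and C5 form a ring of six atoms. For the bromo member the labelled reaction is `Br/[CH:7]=[CH:2]/[CH:8]=[CH2:4].C1CC1[CH:5]=[O:3]>>Br[C@H:7]1[CH:2]=[CH:8][CH2:4][C@@H:5](C2CC2)[O:3]1`. The carbonyl partner stays the same throughout: `[O:3]=[CH:5]C1CC1`, an aldehyde with a cyclopropyl group on C5. The diene supplies C4, C8, C2 and C7, and the aldehyde supplies C5 and O3. The drawn product `Br[C@H]1C=CC[C@@H](C2CC2)O1` has a six-membered ring of five carbons and one oxygen.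

Only one place differs from member to member: the group on C7, the diene end that meets O3. The group therefore sits directly on a reacting atom, and C7 lies three bonds along the diene chain from C4, which is a methylene end in every member. The diene partners fall into four sets by the atom at C7. Three carry a halogen: `[CH2:4]=[CH:8]/[CH:2]=[CH:7]/Br` for bromo, `[CH2:4]=[CH:8]/[CH:2]=[CH:7]/Cl` for chloro and `[CH2:4]=[CH:8]/[CH:2]=[CH:7]/F` for fluoro. Three are joined through carbon: `[CH2:4]=[CH:8]/[CH:2]=[CH:7]/C` for methyl, `[CH2:4]=[CH:8]/[CH:2]=[CH:7]/C#N` for cyano and `[CH2:4]=[CH:8]/[CH:2]=[CH:7]/C(F)(F)F` for trifluoromethyl. The nitro member, `[CH2:4]=[CH:8]/[CH:2]=[CH:7]/[N+](=O)[O-]`, is joined through a nitrogen with a formal positive charge, and one of its oxygens bears a formal negative charge. The hydrogen member, `[CH2:4]=[CH:8][CH:2]=[CH2:7]`, has hydrogen there, and its C7 is a methylene end like C4.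

How high is the climb for each of these groups, and which other quantity changes along with it? Energies need a common footing: unless something else is named, an energy here is an electronic energy at ωB97M-V/def2-TZVP on geometries from B3LYP-D3(BJ)/def2-SVP in the gas phase, and a barrier is counted from the separated molecules. The lowest barriers in electronic energy above the separated molecules at ωB97M-V/def2-TZVP//B3LYP-D3(BJ)/def2-SVP in the gas phase in the series are about the same: 25.2 kcal/mol for the fluoro member and 25.7 kcal/mol for the methyl member. The highest barriers in electronic energy above the separated molecules at ωB97M-V/def2-TZVP//B3LYP-D3(BJ)/def2-SVP in the gas phase in the series are about the same: 31.1 kcal/mol for the cyano member, 30.7 kcal/mol for the nitro member and 30.1 kcal/mol for the trifluoromethyl member. With hydrogen on C7 the calculation arrives at a barrier of 29.0 kcal/mol in electronic energy above the separated molecules at ωB97M-V/def2-TZVP//B3LYP-D3(BJ)/def2-SVP in the gas phase for the hydrogen member. Chlorine there gives a barrier of 27.7 kcal/mol in electronic energy above the separated molecules at ωB97M-V/def2-TZVP//B3LYP-D3(BJ)/def2-SVP in the gas phase for the chloro member. Bromine on the same carbon gives a barrier of 28.2 kcal/mol in electronic energy above the separated molecules at ωB97M-V/def2-TZVP//B3LYP-D3(BJ)/def2-SVP in the gas phase for the bromo member. Over all eight, the calculation finds a range of 5.9 kcal/mol between the lowest and the highest value of the barrier in electronic energy above the separated molecules at ωB97M-V/def2-TZVP//B3LYP-D3(BJ)/def2-SVP in the gas phase in the series.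

The geometry of the saddle point comes next. The group sits on C7, and C7 is the carbon that takes up O3. How long is C7-O3 at the transition state? In rising order of the length of C7-O3 at the transition state: the nitro member, 1.97 Å, and the trifluoromethyl member, 1.98 Å, and the fluoro member, 2.00 Å, and the hydrogen member, 2.00 Å, about the same; the bromo member, 2.04 Å, and the chloro member, 2.04 Å, and the cyano member, 2.04 Å, and the methyl member, 2.04 Å, about the same. Does the C7-O3 distance at the transition state go along with the barrier? Among the eight members, in eight of the twelve pairs that differ in both, the lower barrier in electronic energy above the separated molecules at ωB97M-V/def2-TZVP//B3LYP-D3(BJ)/def2-SVP in the gas phase goes with the longer C7-O3 distance at the transition state, in the other four with the shorter: the two do not go one way together; in ten further pairs the barrier differs though that distance does not. The other new bond is C4-C5, at the methylene end of the diene. The optimised structures have C4-C5 measuring 2.06 Å at the transition state of the fluoro member, C4-C5 measuring 2.05 Å at the transition state of the hydrogen member and C4-C5 measuring 2.04 Å at the transition state of the trifluoromethyl member. Three further structures have C4-C5 measuring 2.01 Å at the transition state of the methyl member, C4-C5 measuring 2.01 Å at the transition state of the nitro member and C4-C5 measuring 1.99 Å at the transition state of the chloro member. The remaining pair has C4-C5 measuring 1.98 Å at the transition state of the bromo member and C4-C5 measuring 1.96 Å at the transition state of the cyano member. Does the C4-C5 distance at the transition state go along with the barrier? Among the eight members, in seven of the eleven pairs that differ in both, the lower barrier in electronic energy above the separated molecules at ωB97M-V/def2-TZVP//B3LYP-D3(BJ)/def2-SVP in the gas phase goes with the longer C4-C5 distance at the transition state, in the other four with the shorter: the two do not go one way together; in eleven further pairs the barrier differs though that distance does not.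

For the next question, by bond order is meant the Wiberg bond order in the IAO basis, at B3LYP-D3(BJ)/def2-SVP. How far have the forming bonds come at the saddle point, and does one of them stand further on in the bromo and chloro members? At the transition state of the bromo member, C4-C5 is further along than C7-O3. In numbers, C4-C5 has made 50% of its change in bond order at the transition state of the bromo member, and C7-O3 has made 31% of its change in bond order. In the neighbouring halogen member, C4-C5 is further along than C7-O3 at the transition state of the chloro member. There, C4-C5 has made 50% of its change in bond order at the transition state of the chloro member, and C7-O3 has made 32% of its change in bond order. With fluorine on C7, the transition state of the fluoro member is early. For that diene, on average the two forming bonds stand at 39% of their change in bond order at the transition state of the fluoro member. With hydrogen on C7, the transition state of the hydrogen member is central, and on average the two forming bonds stand at 43% of their change in bond order at the transition state of the hydrogen member.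

How evenly do the two bonds change across the eight members? Chlorine and bromine give a synchronicity of 0.77 at the transition state of the chloro member and a synchronicity of 0.77 at the transition state of the bromo member. Three further members bring a synchronicity of 0.83 at the transition state of the fluoro member, a synchronicity of 0.84 at the transition state of the methyl member and a synchronicity of 0.81 at the transition state of the cyano member. For the remaining three the calculation has a synchronicity of 0.86 at the transition state of the nitro member, a synchronicity of 0.90 at the transition state of the hydrogen member and a synchronicity of 0.91 at the transition state of the trifluoromethyl member.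

The final quantity is the energy of the full change from the two molecules to the ring. The halogen members show a reaction energy of -32.1 kcal/mol in electronic energy between the separate, relaxed molecules of the two sides at ωB97M-V/def2-TZVP//B3LYP-D3(BJ)/def2-SVP in the gas phase for the fluoro member, a reaction energy of -27.5 kcal/mol in electronic energy between the separate, relaxed molecules of the two sides at ωB97M-V/def2-TZVP//B3LYP-D3(BJ)/def2-SVP in the gas phase for the chloro member and a reaction energy of -28.2 kcal/mol in electronic energy between the separate, relaxed molecules of the two sides at ωB97M-V/def2-TZVP//B3LYP-D3(BJ)/def2-SVP in the gas phase for the bromo member. Two further members give a reaction energy of -25.5 kcal/mol in electronic energy between the separate, relaxed molecules of the two sides at ωB97M-V/def2-TZVP//B3LYP-D3(BJ)/def2-SVP in the gas phase for the methyl member and a reaction energy of -24.1 kcal/mol in electronic energy between the separate, relaxed molecules of the two sides at ωB97M-V/def2-TZVP//B3LYP-D3(BJ)/def2-SVP in the gas phase for the hydrogen member. The remaining three bring a reaction energy of -25.9 kcal/mol in electronic energy between the separate, relaxed molecules of the two sides at ωB97M-V/def2-TZVP//B3LYP-D3(BJ)/def2-SVP in the gas phase for the nitro member, a reaction energy of -24.8 kcal/mol in electronic energy between the separate, relaxed molecules of the two sides at ωB97M-V/def2-TZVP//B3LYP-D3(BJ)/def2-SVP in the gas phase for the trifluoromethyl member and a reaction energy of -19.6 kcal/mol in electronic energy between the separate, relaxed molecules of the two sides at ωB97M-V/def2-TZVP//B3LYP-D3(BJ)/def2-SVP in the gas phase for the cyano member. Does the reaction energy go along with the barrier here? Among the eight members, in sixteen of the nineteen pairs that differ in both, the lower barrier in electronic energy above the separated molecules at ωB97M-V/def2-TZVP//B3LYP-D3(BJ)/def2-SVP in the gas phase goes with the lower reaction energy between the separate, relaxed molecules of the two sides, in the other three with the higher; in three further pairs the barrier differs though the reaction energy does not.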